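`CC(C)(C)O[C:7]1=[CH:4][O:2][C:9]1(C)C`

A tert-butoxy group on C7, a single hydrogen on C4 and two methyl groups on C9 stand in the drawing of this step: `CC(C)(C)O[C:7]1=[CH:4][O:2][C:9]1(C)C>>CC(C)(C)O[C:7]([CH:4]=[O:2])=[C:9](C)C`.

As drawn, from left to right, this step is a four-electron ring opening of a 2H-oxete.

What is the molecule on the left? `CC(C)(C)O[C:7]1=[CH:4][O:2][C:9]1(C)C` is a single molecule built on a four-membered ring of O2, C4, C7 and C9, with a double bond between C4 and C7. Each carbon of that double bond bears an oxygen: O2 on C4, the tert-butoxy oxygen on C7.

And on the right? `C[C:9](C)=[C:7]([CH:4]=[O:2])OC(C)(C)C` is again a single molecule, an open-chain unsaturated aldehyde with no ring. C4, with its hydrogen, is the aldehyde carbon and O2 its carbonyl oxygen. The two methyl groups on C9 now stand at one end of a carbon-carbon double bond.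

Which bonds are gone and which are new? O2-C9 breaks, so the ring opens. No pair of atoms apart on the left is bonded on the right. O2-C4 rises to a double bond and C7-C9 rises to a double bond, while C4-C7 drops to a single bond.

Both reaction energies are taken between the reactant and the product, each at its lowest located minimum, the reactant side's energy being taken off the product side's; everything here is at B3LYP-D3(BJ)/def2-SVP in the gas phase, the geometries and harmonic frequencies too; the class is one in which one molecule becomes another; free energies are for ideal gases at 298.15 K, each species at 1 atm.

This step's reaction energy: -26.6 kcal/mol in electronic energy, -27.4 kcal/mol in free energy; the correction is -0.8 kcal/mol.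

The number of molecules stays the same, so translation and nearly all rotation carry over: the entropy term alone comes to -0.6 kcal/mol; zero-point energy and thermal enthalpy make up the other -0.2 kcal/mol of the correction.

Taking every class together, over 14,077 computed steps in which one molecule becomes another, none larger than 26 non-hydrogen atoms, the corrections centre on a median of 0.0 kcal/mol, with four in five between -1.7 kcal/mol and +2.8 kcal/mol; where no class is known, nothing is added to the electronic reaction energy; keep a margin of 2.8 kcal/mol.

Set apart as this class, 319 counted steps show a median correction of -1.3 kcal/mol, with -2.0 kcal/mol to -0.7 kcal/mol for four in five; this step lies inside that range.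

Knowing the class sharpens the estimate: take 1.3 kcal/mol off the electronic reaction energy of a further step to reach the one in free energy, margin 0.7 kcal/mol, as far as that range reaches from the median; a margin here is on the correction alone, not on the reaction energy's own accuracy.

This step by the coarser rule: -26.6 kcal/mol unchanged, against -27.4 kcal/mol from the calculation, a gap of 0.8 kcal/mol, inside that rule's margin of 2.8 kcal/mol.

With the class known, -26.6 kcal/mol less 1.3 kcal/mol comes to -27.9 kcal/mol, which leaves 0.5 kcal/mol to the computed -27.4 kcal/mol, inside the class's margin of 0.7 kcal/mol; the nearer estimate is the class's.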